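`C[NH:3][O:5][CH3:9]`

What can be read off the structures as drawn? In both members N3 carries one hydrogen, is bonded to O5, and O5 bears the methyl carbon C9. In the methyl member, `C[NH:3][O:5][CH3:9]`, the remaining group on N3 is a methyl group; in the vinyl member, `C=C[NH:3][O:5][CH3:9]`, it is a vinyl group.

Which bonds change? C9-O5 breaks and C9-N3 forms, as in `C[NH:3][O:5][CH3:9]>>C[NH+:3]([O-:5])[CH3:9]`. N3, O5 and C9 make up a ring of three atoms at the saddle point. In the product N3 has a formal positive charge and O5 a formal negative one.

Where does the varied group sit? It sits directly on N3, an atom that receives a new bond.

What would one expect from the structures alone? The forecaster reasoned that a methyl group on the nitrogen would help to carry the positive charge building there. The forecaster argued that a vinyl group would tie up the nitrogen lone pair in the reactant, and that this conjugation would be given up as the nitrogen takes on charge. It reasoned that the vinyl group would also offer less compensation for that charge. The methyl member was therefore expected to have the lower barrier.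

How are the energies counted? For the convention, what follows is electronic energy at B3LYP-D3/TZVP in the gas phase wherever nothing else is named, with each barrier counted from the reactant as the data set optimised it on its own. The energies are the RGD1 data set's own, at B3LYP-D3/TZVP; the set assigned each saddle point to its reaction with a trained classifier and reports no path followed from any of them at a DFT level; bond orders and charges are ours, at B3LYP-D3(BJ)/def2-SVP on the data set's geometries.

What does the change do to the barrier? The calculation gives this result: the barrier in electronic energy at B3LYP-D3/TZVP in the gas phase (above the reactant as the data set optimised it on its own) of the methyl member and that of the vinyl member lie 1.0 kcal/mol apart, which counts as about the same. On the two barriers side by side: the blind forecast that the methyl member would have the lower barrier does not hold: the barrier in electronic energy at B3LYP-D3/TZVP in the gas phase (above the reactant as the data set optimised it on its own) for the vinyl member, 72.4 kcal/mol, and that for the methyl member, 73.4 kcal/mol, are about the same.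

What do the two saddle points show at the forming bond? For the calculation, the two members are about the same in the C9-N3 distance and the charge on C9, all at the transition state. On where each saddle point lies, the transition state is central in both members.

And at the breaking bond? The calculation gives a C9-O5 distance of 1.89 Å at the transition state of the methyl member, and a C9-O5 distance of 1.92 Å at the transition state of the vinyl member.

What charge sits on the atom that bears the varied group? For the meaning of these numbers, the bond orders are of Wiberg's kind, in the IAO basis and the charges are IAO charges, at B3LYP-D3(BJ)/def2-SVP on the data set's geometries. On the nitrogen, the charge on N3 at the transition state of the methyl member, -0.08 e, is more negative than that at the transition state of the vinyl member, -0.05 e. The oxygen next to it appears as O5 with a charge of -0.57 e at the transition state of the methyl member, and as O5 with a charge of -0.55 e at the transition state of the vinyl member.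

What does the calculation give for the two sides of the step? Here the reaction energy in electronic energy at B3LYP-D3/TZVP in the gas phase (between the molecules of the two sides, each as the data set optimised it on its own) for the vinyl member, 18.3 kcal/mol, is higher than that for the methyl member, 12.0 kcal/mol.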